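`CO[C:11]1=[C:3](C)[C@H:8]2[C:9](C)=[CH:5][C@@H:1]1[O:6][C:2]2=O>>CO[c:11]1[cH:1][cH:5][c:9](C)[cH:8][c:3]1C.O=[C:2]=[O:6]`

`CO[C:11]1=[C:3](C)[C@H:8]2[C:2](=O)[O:6][C@@H:1]1[CH:5]=[C:9]2C(F)(F)F>>O=[C:2]=[O:6].CO[c:11]1[cH:1][cH:5][c:9](C(F)(F)F)[cH:8][c:3]1C`

The two reactions drawn here belong to one class: read from left to right, each is a retro-Diels-Alder loss of carbon dioxide from the bicyclic adduct of a 2-pyrone and an alkyne.

Same in both: the skeleton and what happens to it. Each reactant is a bicycle built on a six-membered carbon ring, C1, C11, C3, C8, C9, C5, with C3-C11 and C9-C5 drawn double. C11 carries a methoxy group, C3 a methyl group. C1 and C8 are the bridgeheads, each with one hydrogen. The bridge between them is a lactone unit: C1 is bonded to O6, O6 to the carbonyl carbon C2, and C2 to C8.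

Two bonds break, C8-C2 and C1-O6, and no bond forms between atoms that were apart. The bridge leaves as carbon dioxide, and O6-C2 rises to a double bond. In the carbon ring, C8-C9, C8-C3, C5-C1 and C1-C11 gain double-bond character, and the drawn double bonds C9-C5 and C3-C11 become bonds of a benzene ring.

One group differs, the one on C9: a methyl group in the methyl member, a trifluoromethyl group in the trifluoromethyl member. Neither breaking bond touches C9. It sits next to C8, the bridgehead that holds C8-C2, and two bonds away from C1.

Products: carbon dioxide in both, plus a benzene ring with methoxy on C11, methyl on C3 and hydrogens on C1, C5 and C8. The group on C9 stays in place, para to the methoxy group.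

A gap is called only where it is larger than 1.0 kcal/mol; one set of geometries, from B3LYP-D3(BJ)/def2-SVP, serves both kinds of energy, and the harmonic frequencies come from there too; the level B3LYP-D3(BJ)/def2-SVP and the gas phase apply to every barrier here; for either member a barrier is the height above the reactant at its lowest located minimum; the free energies are for 298.15 K, each molecule taken as an ideal gas at 1 atm.

For the methyl member the barrier in electronic energy is 14.4 kcal/mol, for the trifluoromethyl member it is 15.7 kcal/mol, a gap of 1.3 kcal/mol with the methyl member as the lower.

In free energy, the methyl member has a barrier of 12.5 kcal/mol and the trifluoromethyl member one of 13.4 kcal/mol, a gap of 0.9 kcal/mol: too close to call.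

Going from electronic energy to free energy, the barrier of the methyl member moves by -1.9 kcal/mol, that of the trifluoromethyl member by -2.3 kcal/mol; with its sign, as the trifluoromethyl member's barrier less the methyl member's, the gap reads +1.3 kcal/mol and then +0.9 kcal/mol: a move of 0.4 kcal/mol.

Over 329 counted pairs, made of 247 reactions of this class, the median size of a barrier's move is 1.9 kcal/mol, that of a gap's move 0.2 kcal/mol; 0.4 kcal/mol or less is the move of eight gaps in ten; of the 129 pairs whose gap is called in electronic energy, the order in free energy is the same in 103, the reverse in none and too close to call in 26; this pair is among those counted.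

If a further pair of this class is in question, carry the gap over from electronic energy to free energy unchanged and allow 0.4 kcal/mol, which covers eight cases of ten; the barriers themselves move at least twice as far: 1.9 kcal/mol in the median against 0.2 kcal/mol; the 0.4 kcal/mol comes from the spread of the gaps' moves and says nothing of the error of the harmonic treatment.

Here the gap moves by 0.4 kcal/mol, which is within the allowance of 0.4 kcal/mol; the order of the two is called in electronic energy and too close to call in free energy.

How often such an estimate holds was counted on some computed cases of the class; for further cases it may hold less often.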